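`FC(F)[c:4]1nc[cH:1][n:6][n:7]1.Brc1ccc(C[C:3]#[CH:9])cc1`

A difluoromethyl group sits on C4 of `FC(F)[c:4]1nc[cH:1][n:6][n:7]1`, a six-membered ring with three nitrogen atoms, and C1, the other reacting carbon of that ring, bears a hydrogen atom. C4 has two nitrogen neighbours in the ring: N7 and a nitrogen atom without a label. C1 has N6 as a neighbour, and N6 and N7 are bonded to each other. In `Brc1ccc(C[C:3]#[CH:9])cc1`, a terminal alkyne, C9 bears a hydrogen atom, and C3 bears a methylene group that links it to a benzene ring with bromine in the para position. The reaction as drawn is `FC(F)[c:4]1nc[cH:1][n:6][n:7]1.Brc1ccc(C[C:3]#[CH:9])cc1>>FC(F)[c:4]1nc[cH:1][c:3](Cc2ccc(Br)cc2)[cH:9]1.[N:6]#[N:7]`. As drawn, from left to right, this step is a Diels-Alder reaction of a triazine or pyridazine with an alkyne in which dinitrogen leaves in the same kinetic step. From the saddle point the path followed at this level leads down to the aromatic ring and dinitrogen; at the bicyclic adduct's geometry, far below the saddle point, it crosses a nearly flat shelf, falling only a little, without stopping at a minimum: on this path cycloaddition and loss of dinitrogen are one step. Two carbon-carbon bonds form: C4-C9 joins the carbon with the difluoromethyl group to the alkyne carbon with the hydrogen atom, and C1-C3 joins the ring carbon with the hydrogen atom to the alkyne carbon with the methylene group. Two carbon-nitrogen bonds break, C4-N7 and N6-C1, and N6 and N7 leave as `[N:6]#[N:7]`, with N7-N6 as its triple bond. C9-C3, the triple bond of the alkyne, is a ring bond in `FC(F)[c:4]1[cH:9][c:3](Cc2ccc(Br)cc2)[cH:1]cn1`. This product is a pyridine, a new six-membered ring whose one nitrogen atom is the unlabelled one; C4 bears the difluoromethyl group and C3 the bromobenzyl group. Gas phase, electronic energies, barriers from the separated molecules; the geometries come from B3LYP-D3(BJ)/def2-SVP. This step's barrier is 19.7 kcal/mol at M06-2X/def2-TZVP and 19.3 kcal/mol at ωB97M-V/def2-TZVP: it moves by -0.4 kcal/mol. The median move among 296 steps of its class computed alike is -0.5 kcal/mol; the middle eight tenths reach from -1.0 kcal/mol to -0.1 kcal/mol: this step lies inside that span. The class's median move is small, -0.5 kcal/mol, so it is the allowance that counts; the ωB97M-V/def2-TZVP barrier of a next step computed alike is estimated from its M06-2X/def2-TZVP barrier by adding the class's median, and 0.5 kcal/mol is the allowance: no fewer than eight of ten counted steps lay within the allowance. Left as it stands, this step's 19.7 kcal/mol at M06-2X/def2-TZVP lies 0.4 kcal/mol from its barrier at ωB97M-V/def2-TZVP; the class's median added gives a sum of 19.2 kcal/mol, 0.1 kcal/mol away: within the allowance. This step belongs to the 296 steps counted.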